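Which bonds change in `CC(=O)OC[S@:7]([CH2:2][CH:4]=[CH2:8])=[O:1]>>CC(=O)OC[S:7][O:1][CH2:8][CH:4]=[CH2:2]`, and how high is the barrier of this step?

Start with what has to be made and broken: C8-O1 has to form, and C2-S7 has to break. The step drawn here, read from left to right, is a [2,3]-sigmatropic rearrangement of an allylic sulfoxide or selenoxide (the Mislow-Evans type).

The starting material is one neutral molecule with no formal charges and no ring, and the product holds the same atoms. Its sulfur, S7, is drawn as a stereocentre and carries three groups. One is O1, drawn with a double bond to S7. Another is an allyl group: S7 is bonded to the methylene carbon C2, C2 to the methine carbon C4, and C4 by a double bond to the terminal methylene carbon C8. The chain carries nothing but hydrogen apart from its link to S7. The third group is an acetoxymethyl group, a methylene carbon on sulfur that holds the single-bonded oxygen of an acetate ester. This group stays on S7 throughout, and none of its bonds changes.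

The same step changes three bond orders. S7-O1 drops to a single bond. C8-C4 drops to a single bond as well. C4-C2 rises to a double bond. At the saddle point the reacting atoms S7, O1, C8, C4 and C2 form a ring of five atoms.

The product is a sulfenate ester. O1 is now the link between S7 and C8, the terminal alkene lies at C2, and S7 bears just O1 and the acetoxymethyl group, with no stereocentre drawn there.

Electronic energies in the gas phase, barriers from the reactant at its lowest located minimum; both levels on geometries from B3LYP-D3(BJ)/def2-SVP. -1.6 kcal/mol: by so much this step's barrier moves from B3LYP/def2-SVP, 15.1 kcal/mol, to B3LYP-D3(BJ)/def2-SVP, 13.5 kcal/mol. In its class, 114 steps computed alike, the same change comes to -0.8 kcal/mol in the median and to between -1.5 kcal/mol and +0.1 kcal/mol in eight of ten: this step lies under the lower end of that span. A next step of this class computed alike: its barrier at B3LYP/def2-SVP plus the class's median, give or take 0.9 kcal/mol, is what to expect at B3LYP-D3(BJ)/def2-SVP: it held in eight of ten or more of these steps. For this step too the sum came within the allowance: 14.3 kcal/mol, 0.8 kcal/mol from its barrier at B3LYP-D3(BJ)/def2-SVP; the allowance is the longer of the span's two sides, so a step beyond the span's nearer end can still lie within the allowance; with nothing added the two barriers lie 1.6 kcal/mol apart; this step is itself among the 114 steps counted. With the geometries unchanged, a better level, ωB97M-V/def2-TZVP, gives this step a barrier of 26.1 kcal/mol.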